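A: Look at `O[C@H]1C[C@H:11]2[O:8][C@@H:2]12>>O[C@H]1C[C-:11]=[O+:8][CH2:2]1` and at `C/[C:3](N)=[CH:5]/[C:4](O)=[C:12](/C)O>>C[C:3]1(N)[CH:5]=[C:4](O)[C:12]1(C)O`: call them the first reaction and the second reaction. Do their barriers keep their order and their distance from each other on the way from electronic energy to free energy?

B: Structures come ahead of energies. What is the starting molecule of the first reaction?

A: It is `O[C@H]1C[C@H:11]2[O:8][C@@H:2]12`. The skeleton is a bicycle: a four-membered carbon ring fused to a three-membered ring that holds the oxygen. C11 and C2 are the two carbons shared by both rings, and O8 bridges them. C11 carries H11. Of the two remaining ring carbons, one is a methylene group bonded to C11, and the other carries a hydroxyl group and is bonded to C2.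

B: Which bonds change?

A: C11-H11 breaks and C2-H11 forms: the hydrogen moves from one carbon to the neighbouring one. C11-C2 breaks in the same step, and C11-O8 rises to a double bond. That makes one bond that forms and two that break.

B: What is there at the end?

A: The product is `O[C@H]1C[C-:11]=[O+:8][CH2:2]1`. One ring remains, five-membered, with the oxygen as a ring member. C2 is now a methylene group bonded to O8. C11 has no hydrogen and is drawn with a negative formal charge, O8 with a positive one. The hydroxyl group and the old methylene group are untouched.

B: And the shape at the saddle point?

A: Three of the four named atoms form a ring there, and a bond that changes lies outside it.

B: Now the second reaction.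

A: Its reactant `C/[C:3](N)=[CH:5]/[C:4](O)=[C:12](/C)O` is an open chain with two carbon-carbon double bonds joined by a single bond. C3 carries a methyl group and an amino group, C5 a hydrogen, C4 a hydroxyl group, and C12 a methyl group and a hydroxyl group.

B: What happens to that chain?

A: C12-C3 forms between the two outer carbons of the double-bond system. C3-C5 drops to a single bond, C4-C12 drops to a single bond, and C4-C5 rises to a double bond. One bond forms and none breaks. At the saddle point the reacting atoms form a ring of four atoms.

B: The product?

A: It is `C[C:3]1(N)[CH:5]=[C:4](O)[C:12]1(C)O`. This is a four-membered carbon ring with one double bond. C3 and C12 are now ring neighbours, each with four single bonds. Every substituent stays on the carbon that bore it at the start.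

B: Where are the two alike, read off the drawings, and where are they apart?

A: Each turns a molecule into an isomer of itself, and each molecule bears a hydroxyl group on carbon. Apart from that the drawings differ in several respects. One path goes from two rings to one ring, the other from an open chain to a ring. One product is drawn with formal charges, the other without any. One path moves a hydrogen from carbon to carbon, the other reshuffles bonds among four carbons. Nitrogen and methyl groups appear in one molecule alone.

B: How does that sort by hydrogen and by the count of molecules?

A: On those two points, one or more of the bonds that form or break in the first reaction end at a hydrogen atom, in the second reaction none does; both start from one molecule and end as one.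

B: Then the energies. On what footing do they stand?

A: The level is ωB97M-V/def2-TZVP on geometries from B3LYP-D3(BJ)/def2-SVP in the gas phase throughout; each barrier is counted from the minimum at the reactant end of the path. The frequencies at B3LYP-D3(BJ)/def2-SVP give the zero-point and thermal terms; the temperature is 298.15 K.

B: What are the five kinds of energy for each?

A: The first reaction's barrier in kcal/mol: electronic energy 61.0; with zero-point energy 57.9; enthalpy 57.9; free energy (harmonic, 1 atm) 57.9; free energy (low modes after Grimme, 1 M) 57.9. From electronic energy to free energy, the second reaction's barrier in kcal/mol reads 60.0, 57.7 (zero-point energy added), 57.6 (enthalpy), 58.0 (free energy, harmonic, 1 atm), 57.9 (free energy, low modes after Grimme, 1 M).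

B: What does the zero-point energy do to each barrier?

A: In the calculation, adding zero-point energy moves the first reaction's barrier by -3.1 kcal/mol and the second reaction's by -2.3 kcal/mol: the first reaction's step is the lower by 0.8 kcal/mol.

B: And the step from enthalpy to free energy?

A: By the computed frequencies, going from enthalpy to free energy (harmonic, 1 atm) moves the first reaction's barrier by 0.0 kcal/mol and the second's by +0.4 kcal/mol: about the same step in both.

B: How do the two zero-point steps stand among other computed reactions of their own kinds?

A: Set against its own kind, the first reaction's zero-point step, -3.1 kcal/mol, lies between the first and the last tenth of the 2,905 computed reactions from one molecule with a hydrogen among the atoms whose bonds form or break: median -3.7 kcal/mol, first and last tenth -5.5 kcal/mol and -2.6 kcal/mol. Likewise, the second reaction's zero-point step, -2.3 kcal/mol, lies between the first and the last tenth of the 4,114 computed reactions from one molecule with no hydrogen among the atoms whose bonds form or break: median -1.8 kcal/mol, first and last tenth -3.3 kcal/mol and -0.8 kcal/mol.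

B: What of the change of standard state?

A: From 1 atm to 1 M neither free-energy barrier moves: in each reaction one species becomes one saddle point.

B: Back to the opening question, then.

A: At the two ends of the ladder, in electronic energy the first reaction's barrier is the higher by 1.0 kcal/mol; in free energy (low modes after Grimme, 1 M) the two are equal: the gap has closed.

B: Is this order of the zero-point steps common among pairs of this sort?

A: Counted over computed pairs, as in 82 of 100 pairs of this kind, the reaction with a hydrogen among the atoms whose bonds form or break has the lower zero-point step.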